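`CC(=O)N[C@@H]1C[C@H:7]2[CH:8]=[CH:3][C@@H:6]1[C:5](=O)[O:2]2>>O=[C:5]=[O:2].CC(=O)N[C@@H]1C[CH:7]=[CH:8][CH:3]=[CH:6]1`

`O=[C:5]1[C@H:6]2[C@@H](c3ccc(C(F)(F)F)cc3)C[C@H:7]([CH:8]=[CH:3]2)[O:2]1>>O=[C:5]=[O:2].FC(F)(F)c1ccc([C@H]2C[CH:7]=[CH:8][CH:3]=[CH:6]2)cc1`

Each of the two reactions drawn here, read from left to right, is a retro-Diels-Alder loss of carbon dioxide from the bicyclic adduct of a 2-pyrone and an alkene.

The acetamido member and the 4-(trifluoromethyl)phenyl member share one core: a six-membered carbon ring spanned by a two-atom ester bridge. The bridgeheads are C6 and C7. C6 carries the carbonyl carbon C5, C7 carries the ester oxygen O2, and C5 and O2 are bonded to each other. A further oxygen sits on C5 as the carbonyl oxygen. The carbon ring has two other links between the bridgeheads: the alkene, C3 and C8, with C3 on C6 and C8 on C7; and a saturated pair, a methylene on C7 and a substituted carbon on C6.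

In both members, C6-C5 and C7-O2 break, and no bond appears between atoms that were apart. C6-C3 rises to a double bond. C8-C7 rises to a double bond. C3-C8 drops to a single bond. O2-C5 rises to a double bond.

The one change is the group on the substituted carbon: an acetamido group, attached through its nitrogen, in the acetamido member, and a 4-(trifluoromethyl)phenyl ring in the 4-(trifluoromethyl)phenyl member. That carbon keeps all its bonds and stands next to C6, an atom that gives up a bond, and the group hangs from it.

The products are carbon dioxide, made of C5, O2 and the carbonyl oxygen, and a cyclohexadiene with its double bonds at C7 and C8 and at C3 and C6, still bearing the group on the carbon next to C6.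

For either member a barrier is the height above the reactant at its lowest located minimum; all barriers here are electronic energies from one level, B3LYP-D3(BJ)/def2-SVP; the energies in both media rest on the geometries optimised in the gas phase; at 1.0 kcal/mol or less a gap counts as too close to call.

In the gas phase one finds a barrier of 29.6 kcal/mol for the acetamido member and of 31.8 kcal/mol for the 4-(trifluoromethyl)phenyl member, a gap of 2.2 kcal/mol with the acetamido member as the lower.

In a conductor-like polarizable continuum model of toluene the barrier is 29.3 kcal/mol for the acetamido member and 30.5 kcal/mol for the 4-(trifluoromethyl)phenyl member; between the two lies a gap of 1.2 kcal/mol, the acetamido member being the lower.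

Going from the gas phase to the conductor-like model of toluene, the barrier of the acetamido member moves by -0.3 kcal/mol, that of the 4-(trifluoromethyl)phenyl member by -1.3 kcal/mol; with its sign, as the 4-(trifluoromethyl)phenyl member's barrier less the acetamido member's, the gap reads +2.2 kcal/mol and then +1.2 kcal/mol: a move of 1.0 kcal/mol.

Among 115 counted pairs that 117 reactions of the class form, the sizes of the moves have these medians: 1.0 kcal/mol for a barrier, 0.2 kcal/mol for a gap; for eight of ten gaps the move is 0.3 kcal/mol or less; taken over the 26 pairs whose gap is called in the gas phase: the same order in the conductor-like model of toluene in 25, the other order in none, too close to call in 1; this pair is one of those counted.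

As for a further pair of this class, take the gap in the gas phase as the estimate of the gap in the conductor-like model of toluene, usually to within 0.3 kcal/mol; a single barrier is another matter: its median move, 1.0 kcal/mol, is at least twice the gap's, 0.2 kcal/mol; the 0.3 kcal/mol comes from the spread of the gaps' moves and says nothing of the error of the continuum model.

Worked on this pair: a move of 1.0 kcal/mol, beyond the allowance of 0.3 kcal/mol; the acetamido member has the lower barrier in the gas phase and in the conductor-like model of toluene alike: the order holds.

How often such an estimate holds was counted on some computed cases of the class; for further cases it may hold less often.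

B3LYP-D3(BJ)/def2-SVP puts the gas-phase barriers too low: on the same geometries ωB97M-V/def2-TZVP gives 36.6 kcal/mol for the acetamido member and 38.7 kcal/mol for the 4-(trifluoromethyl)phenyl member.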